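As drawn, the hydrogen member is `[CH:3]#[N+:6][S-:5].CS[CH:9]=[CH2:7]>>CS[C@H:9]1[CH:3]=[N:6][S:5][CH2:7]1`. C3 of the carbon-nitrogen-sulfur chain carries a hydrogen, C9 of the alkene carries the methylthio group, and C7 is the methylene end. C3-C9 and S5-C7 form in the same step, C3-N6 drops from a triple to a double bond, and C9-C7 drops to a single bond. The product `CS[C@H:9]1[CH:3]=[N:6][S:5][CH2:7]1` is a five-membered ring. The pentafluorophenyl member starts from `Fc1c(F)c(F)c([C:3]#[N+:6][S-:5])c(F)c1F` and ends at `CS[C@H:9]1[CH2:7][S:5][N:6]=[C:3]1c1c(F)c(F)c(F)c(F)c1F`, with a pentafluorophenyl ring in place of the hydrogen on C3. The change sits directly on an atom that takes up a new bond, and the atom it bonds to is C9, the bearer of the methylthio group.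

The forecaster reasoned that the ring should lower the acceptor orbital of the dipole and help the electronic matching with the vinyl sulfide. It also expected the conjugated ring to stabilise the separated dipole and to raise the cost of bending it into the cyclic transition state. It pictured the ring meeting the methylthio group at the forming C3-C9 bond, and it expected a twist that would give up conjugation. To the forecaster the hydrogen dipole would distort cheaply. It judged that these penalties would outweigh the electronic help. The forecaster concluded that the hydrogen member would have the lower barrier, and it guessed a size for the gap.

Energies are given in electronic energy at ωB97M-V/def2-TZVP//B3LYP-D3(BJ)/def2-SVP in the gas phase, unless something else is named, and a barrier is counted from the separated molecules. The blind forecast that the hydrogen member would have the lower barrier does not hold: the barrier in electronic energy above the separated molecules at ωB97M-V/def2-TZVP//B3LYP-D3(BJ)/def2-SVP in the gas phase for the pentafluorophenyl member, 8.3 kcal/mol, is lower than that for the hydrogen member, 10.7 kcal/mol. On the size of the gap, the blind forecast of 2.0 kcal/mol for the gap by which the hydrogen member would lie below the other, both barriers taken in electronic energy above the separated molecules at ωB97M-V/def2-TZVP//B3LYP-D3(BJ)/def2-SVP in the gas phase, came out 4.4 kcal/mol too large. Read from one member to the other, the barrier in electronic energy above the separated molecules at ωB97M-V/def2-TZVP//B3LYP-D3(BJ)/def2-SVP in the gas phase of the pentafluorophenyl member lies 2.4 kcal/mol below that of the hydrogen member.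

Now the transition states. Bond orders are Wiberg bond orders in the IAO basis, at B3LYP-D3(BJ)/def2-SVP. The bond that touches the changed atom is C3-C9, and S5-C7 closes the ring at the other end of the chain. C3-C9 and S5-C7 are about equally far along at the transition state of the hydrogen member. For the other member, S5-C7 and C3-C9 are about equally far along at the transition state of the pentafluorophenyl member. On the position along the path, the transition state is early in both members. Across the pair, the two members are about the same in the mean share of their change in bond order that the two forming bonds have made, the share of its change in bond order that C3-C9 has made, the share of its change in bond order that S5-C7 has made and the synchronicity, all at the transition state.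

The step ends at the two ring products. Here the reaction energy in electronic energy between the separate, relaxed molecules of the two sides at ωB97M-V/def2-TZVP//B3LYP-D3(BJ)/def2-SVP in the gas phase for the hydrogen member, -52.3 kcal/mol, is higher than that for the pentafluorophenyl member, -53.7 kcal/mol. A second pair of barriers closes the comparison: the barrier in electronic energy above the separated molecules at B3LYP-D3(BJ)/def2-SVP in the gas phase for the hydrogen member, 5.9 kcal/mol, is higher than that for the pentafluorophenyl member, 4.3 kcal/mol.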